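Groups at the reacting atoms in `C/[N:9]=[CH:8]/[C:1](F)=[CH:5]\[O:7][SiH:4](C)C>>C[N:9](/[CH:8]=[C:1](/F)[CH:5]=[O:7])[SiH:4](C)C`: Si4 carries one hydrogen and two methyl groups, and it sits on O7, which links it to C5. N9 carries a methyl group and is double-bonded to C8. As drawn, from left to right, this step is a 1,5-shift of a silyl group from oxygen to nitrogen. The reactant is a silyl enol ether and an imine in one molecule, joined through a chain of five atoms: O7, C5, C1, C8, N9. O7 stands at one end of that chain with the silyl group on it, and N9 stands at the other end. C5 and C8 each bear one hydrogen, and C1, in the middle of the chain, bears the fluorine. Double bonds are drawn at C1-C5 and N9-C8, with the single bond C8-C1 between them, so the two are conjugated. In the step, N9-Si4 forms and O7-Si4 breaks. C5-O7 rises to a double bond, C1-C5 drops to a single bond, C8-C1 rises to a double bond, and N9-C8 drops to a single bond. New in the product: an aldehyde group at C5, and a tertiary nitrogen N9 that bears the methyl group, the silyl group and C8. The two barriers are taken from the reactant at its lowest located minimum; one level serves throughout, B3LYP-D3(BJ)/def2-SVP, for geometries and harmonic frequencies too; free energies are for an ideal gas at 1 atm, 298.15 K; in this class one molecule passes through the saddle point. The Gibbs free energy of activation is the electronic barrier plus the changes in zero-point energy and thermal enthalpy, plus the entropy term, which is minus the temperature times the change in entropy. The electronic barrier of this step, 6.1 kcal/mol, becomes 8.7 kcal/mol in free energy: the correction amounts to +2.6 kcal/mol. 65 steps of the class are counted: their median correction is +2.3 kcal/mol, and four of five run from +1.5 kcal/mol to +3.5 kcal/mol; this step's correction lies inside that range. With 2.3 kcal/mol added, the electronic barrier met the barrier in free energy within 1.2 kcal/mol in at least four of five counted steps; the same serves for a further step of the class. The rule's answer for this step is 8.4 kcal/mol, the calculated barrier 8.7 kcal/mol; they part by 0.3 kcal/mol: inside the margin.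

How often such an estimate holds was counted on some computed cases of the class; for further cases it may hold less often.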